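How high is the barrier of this step, and how does that number depend on the kind of energy and on the starting point of the count? Start from the structures: `C[CH:3]=[N+:6]=[N-:2].CCOC(=O)[CH:9]=[C:1](C)C>>CCOC(=O)[C@H:9]1[C@H:3](C)[N:6]=[N:2][C:1]1(C)C`. C3 carries a methyl group and stands next to N6, with N2 at the end of the diazo unit; C9 carries the ester group, and C1 carries two methyl groups. The step drawn here, read from left to right, is a 1,3-dipolar cycloaddition of a diazo compound to an alkene. Two bonds form, C3-C9 and N2-C1, while C9-C1 drops to a single bond and C3-N6 drops to a single bond. The product ring holds five atoms: C1, C9, C3, N6 and N2.

The forecaster reasoned that C3 would be the nucleophilic end of the dipole and would normally seek the carbon remote from the ester. The bond to C9 was therefore expected to go against that preference. The forecaster judged that N2 would approach C1 less easily, given its two methyl groups and what the forecaster mistook for its electron-rich character; C1, the β carbon of the unsaturated ester, is in fact the electron-poor end of the alkene. The methyl group on C3 should add to the difficulty. The forecaster concluded that the barrier should lie above that of a simple diazo compound adding to an unsubstituted acrylate. The forecaster reasoned that two new single bonds in place of the alkene pi bond and the cumulated dipole would release energy. It assumed that the quaternary centre at C1 and the lost ester conjugation would reduce that gain. The forecaster concluded that the product should still lie below the reactants.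

Here the level is ωB97M-V/def2-TZVP//B3LYP-D3(BJ)/def2-SVP in the gas phase, energies are told in electronic energy and a barrier is measured from the separated molecules, save where something else is named. The calculation gives a 12.3 kcal/mol barrier in electronic energy above the separated molecules at ωB97M-V/def2-TZVP//B3LYP-D3(BJ)/def2-SVP in the gas phase. The blind forecast of 22.0 kcal/mol for the barrier in electronic energy above the separated molecules at ωB97M-V/def2-TZVP//B3LYP-D3(BJ)/def2-SVP in the gas phase came out 9.7 kcal/mol too high.

The kinds of energy can now be taken in turn. Zero-point energy enters with a 13.9 kcal/mol barrier in electronic energy with zero-point energy above the separated molecules at ωB97M-V/def2-TZVP//B3LYP-D3(BJ)/def2-SVP in the gas phase. Enthalpy comes next, with a 13.1 kcal/mol barrier in enthalpy above the separated molecules at ωB97M-V/def2-TZVP//B3LYP-D3(BJ)/def2-SVP in the gas phase. Free energy brings a 27.5 kcal/mol barrier in free energy (harmonic, 1 atm) above the separated molecules at ωB97M-V/def2-TZVP//B3LYP-D3(BJ)/def2-SVP in the gas phase. Treating the low modes after Grimme yields a 27.7 kcal/mol barrier in free energy (low modes after Grimme, 1 atm) above the separated molecules at ωB97M-V/def2-TZVP//B3LYP-D3(BJ)/def2-SVP in the gas phase. The standard state of a free energy for dissolved molecules is the reference concentration at which each molecule is counted, the molar one in place of a gas at atmospheric pressure. The harmonic treatment on that footing yields a 25.6 kcal/mol barrier in free energy (harmonic, 1 M) above the separated molecules at ωB97M-V/def2-TZVP//B3LYP-D3(BJ)/def2-SVP in the gas phase. The treatment after Grimme on the same footing yields a 25.8 kcal/mol barrier in free energy (low modes after Grimme, 1 M) above the separated molecules at ωB97M-V/def2-TZVP//B3LYP-D3(BJ)/def2-SVP in the gas phase.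

The count can also start from the complex that the two partners form. From that complex the climb is a 17.8 kcal/mol barrier in electronic energy above the complex of the two partners at ωB97M-V/def2-TZVP//B3LYP-D3(BJ)/def2-SVP in the gas phase. On the molar footing the same complex gives a 21.6 kcal/mol barrier in free energy (harmonic, 1 M) above the complex of the two partners at ωB97M-V/def2-TZVP//B3LYP-D3(BJ)/def2-SVP in the gas phase. Counted from the complex of the two partners the barrier in electronic energy at B3LYP-D3(BJ)/def2-SVP in the gas phase is 7.7 kcal/mol higher than counted from the separated molecules. Keep basis-set superposition in mind: with a double-zeta basis, partners that sit close use each other's basis functions, so the complex and the saddle point both come out a few kcal/mol too low relative to the separated molecules.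

Now the step's end. The path closes with a -26.8 kcal/mol reaction energy in electronic energy between the minima at the two ends of the path at B3LYP-D3(BJ)/def2-SVP in the gas phase. Its two ends show a -36.5 kcal/mol reaction energy in electronic energy between the minima at the two ends of the path at ωB97M-V/def2-TZVP//B3LYP-D3(BJ)/def2-SVP in the gas phase. The separate molecules give a -42.1 kcal/mol reaction energy in electronic energy between the separate, relaxed molecules of the two sides at ωB97M-V/def2-TZVP//B3LYP-D3(BJ)/def2-SVP in the gas phase. The blind forecast of -30.0 kcal/mol for the reaction energy in electronic energy between the separate, relaxed molecules of the two sides at ωB97M-V/def2-TZVP//B3LYP-D3(BJ)/def2-SVP in the gas phase came out 12.1 kcal/mol too high.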